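`FC(F)(F)c1cccc([N:4]=[N+:9]=[N-:5])c1.C1[CH:1]=[CH:3]1`

The ring of atoms in which the bonds change has five members, N4, N9, N5, C3 and C1, in the reaction `FC(F)(F)c1cccc([N:4]=[N+:9]=[N-:5])c1.C1[CH:1]=[CH:3]1>>FC(F)(F)c1cccc([N:4]2[N:9]=[N:5][C@@H:3]3C[C@H:1]23)c1`. Anyone can read the drawing: two bonds form, N4-C1 and N5-C3. C1-C3 drops to a single bond, and N4-N9 drops to a single bond. The step drawn here, read from left to right, is a 1,3-dipolar cycloaddition of an azide to an alkene.

How high is the barrier of this step? And what has to be known before that question has one answer? A sceptic asks for the kind of energy, the starting point, the level and the medium. Unless something else is named, barriers are counted from the separated molecules and given in electronic energy, in the gas phase, at ωB97M-V/def2-TZVP//B3LYP-D3(BJ)/def2-SVP. On those terms the calculation places a 14.4 kcal/mol barrier at ωB97M-V/def2-TZVP//B3LYP-D3(BJ)/def2-SVP in the gas phase, in electronic energy, above the separated molecules.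

What becomes of that figure once the zero-point energy is counted? The step then has a 15.3 kcal/mol barrier at ωB97M-V/def2-TZVP//B3LYP-D3(BJ)/def2-SVP in the gas phase, in electronic energy with zero-point energy, above the separated molecules.

The enthalpy of activation is the difference in enthalpy between the saddle point and the separated reactants. For this quantity the step has a 14.8 kcal/mol barrier at ωB97M-V/def2-TZVP//B3LYP-D3(BJ)/def2-SVP in the gas phase, in enthalpy, above the separated molecules.

Free energy comes next, and here the sceptic has three further things to ask. The step has a 26.0 kcal/mol barrier at ωB97M-V/def2-TZVP//B3LYP-D3(BJ)/def2-SVP in the gas phase, in free energy (harmonic, 1 atm), above the separated molecules. Does the figure depend on how the low modes are treated? The step then has a 27.2 kcal/mol barrier at ωB97M-V/def2-TZVP//B3LYP-D3(BJ)/def2-SVP in the gas phase, in free energy (low modes after Grimme, 1 atm), above the separated molecules. And on the standard state? With the harmonic treatment the step has a 24.1 kcal/mol barrier at ωB97M-V/def2-TZVP//B3LYP-D3(BJ)/def2-SVP in the gas phase, in free energy (harmonic, 1 M), above the separated molecules. With the low modes treated the other way it has a 25.3 kcal/mol barrier at ωB97M-V/def2-TZVP//B3LYP-D3(BJ)/def2-SVP in the gas phase, in free energy (low modes after Grimme, 1 M), above the separated molecules.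

Is the electronic barrier tied to the method that produced the structures? Keeping the structures of the saddle point and of the minima on both sides as B3LYP-D3(BJ)/def2-SVP gave them, the barrier in electronic energy above the separated molecules in the gas phase is 8.7 kcal/mol at B3LYP-D3(BJ)/def2-SVP, 7.6 kcal/mol at B3LYP-D3(BJ)/6-31G(d), 11.6 kcal/mol at B3LYP-D3(BJ)/def2-TZVP, 14.2 kcal/mol at M06-2X/6-311+G(d,p) and 14.4 kcal/mol at ωB97M-V/def2-TZVP.

Does a continuum around the molecules move the number? For one solvent, the barrier, counted from the separated molecules, moves by 0.6 kcal/mol on the way from the gas phase into a conductor-like polarizable continuum model of toluene, at B3LYP-D3(BJ)/def2-SVP, in electronic energy: the two values count as about the same, and the barrier, counted from the separated molecules, moves by 0.2 kcal/mol on the way from the gas phase into the SMD (solvation model based on density) continuum model of toluene, at B3LYP-D3(BJ)/def2-SVP, in electronic energy: the two values count as about the same. For the other, the barrier, counted from the separated molecules, moves by 0.9 kcal/mol on the way from the gas phase into a conductor-like polarizable continuum model of acetonitrile, at B3LYP-D3(BJ)/def2-SVP, in electronic energy: the two values count as about the same, and the barrier, counted from the separated molecules, moves by 0.0 kcal/mol on the way from the gas phase into the SMD (solvation model based on density) continuum model of acetonitrile, at B3LYP-D3(BJ)/def2-SVP, in electronic energy: the two values count as about the same.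

Where does the step lead? It leads to `FC(F)(F)c1cccc(N2N=N[C@@H]3C[C@@H]32)c1`, in which a five-membered ring stands fused to a three-membered one. The step shows a -48.1 kcal/mol reaction energy at B3LYP-D3(BJ)/def2-SVP in the gas phase, in electronic energy, between the minima at the two ends of the path. The calculation also finds a -52.7 kcal/mol reaction energy at ωB97M-V/def2-TZVP//B3LYP-D3(BJ)/def2-SVP in the gas phase, in electronic energy, between the minima at the two ends of the path.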